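How high is the barrier when the substrate meets the chloroacetamide, and how close did a forecast from the structures alone come?

Let us begin with what the forecaster could see, and what it could not. It saw the drawn structures and the bonds that change; it saw no calculated number. Here is the reaction as drawn: `c1c(c(NC(C[N:3]2C[C@@H](C[C@H]2COC)NC(=O)c2sc(cc2)Cl)=O)ccc1-n1c(cccc1)=O)F.C(=O)(NC)[CH2:4][Cl:6]>>CNC(=O)[CH2:4][N@@+:3]1(CC(=O)Nc2ccc(-n3ccccc3=O)cc2F)C[C@H](NC(=O)c2ccc(Cl)s2)C[C@H]1COC.[Cl-:6]`

As drawn, the step is a substitution of halide by a tertiary amine.

Read the drawing slowly. The substrate holds a five-membered ring with one nitrogen. That nitrogen is N3, and in the reactant it is bonded to three carbons. In the chloroacetamide, C4 bears Cl6 and is bonded to the amide carbonyl carbon. In the product N3 is bonded to four carbons and bears a formal positive charge, and Cl6 is a chloride ion. So N3-C4 forms and C4-Cl6 breaks.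

The forecaster reasoned that two neutral partners must create separated charge, and that only the molecule itself could stabilise it. It expected this to push the barrier up. The forecaster thought that the groups around N3 should raise the barrier slightly and keep the forming bond somewhat long. It expected the neighbouring carbonyl to activate C4. It also expected amide hydrogens to reach Cl6 as that atom gained charge, and it expected the nearby ammonium centre to hold the ion pair together. The forecaster reasoned that the partners would give up some contacts on reorganising, and that this would claw back part of the gain. It expected the carbon-chlorine bond to be well stretched, and it expected the forming bond to stay clearly longer than a finished ammonium bond.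

Now to the calculation. The scale is gas-phase electronic energy, from the complex of both partners, unless noted. The origin of the geometries and energies is a neural network potential named OrbMol v2.

For these two partners the calculation yields a barrier of 31.6 kcal/mol. The blind forecast of 22.0 kcal/mol for the barrier turned out 9.6 kcal/mol too low. The path began from one initial conformer.

Next comes the geometry. Two yardsticks help here: a C4-Cl6 distance of 1.79 Å at the reactant end of the path and an N3-C4 distance of 1.50 Å at the end of the path. The three reacting atoms form an angle N3-C4-Cl6 of 171° in the transition structure. Bond orders (Wiberg) and charges were taken from GFN2-xTB. The two changing bonds carry a bond order of 0.38 for N3-C4 in the transition structure and a bond order of 0.49 for C4-Cl6. As for the partners, the substrate has given up charge at the transition state, and the chloroacetamide has taken up charge at the transition state.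

That leaves the lengths of the two changing bonds. The forming bond comes to an N3-C4 distance of 2.00 Å in the transition structure. The forecast of 2.03 Å for N3-C4 came out 0.03 Å too long. The breaking bond comes to a C4-Cl6 distance of 2.34 Å in the transition state. The forecast of 2.35 Å for C4-Cl6 lay 0.01 Å too long. The potential approximates ωB97M-V/def2-TZVPD.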